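`C/[N+:10]([CH2-:2])=[CH:9]/[C:6](C)=[O:1].Br[C:7]#[CH:8]>>C[N:10]1[CH2:2][CH:8]=[C:7](Br)[C@H:9]1[C:6](C)=[O:1]`

`C/[N+:10]([CH2-:2])=[CH:9]/[C:6](C)=O.OC[C:7]#[CH:8]>>C[N:10]1[CH2:2][CH:8]=[C:7](CO)[C@@H:9]1[C:6](C)=O`

As drawn, from left to right, either reaction is a 1,3-dipolar cycloaddition of an azomethine ylide to an alkyne.

One thing differs between the two structures: the group on C7 of the alkyne, a bromine atom in the bromo member and a hydroxymethyl group in the hydroxymethyl member. The other carbon of the triple bond, C8, carries a hydrogen atom in both. The ylide is the same molecule in both reactions, neutral overall, with formal charges on two neighbouring atoms: N10 carries the positive charge and a methyl group, and the methylene end C2 carries the negative charge. N10 also has a double bond to C9, and C9 carries a hydrogen atom and an acetyl group, attached through C6. The ylide thus offers C2 and C9 as its two ends, with N10 between them. As drawn, two new bonds form in both reactions, C9-C7 and C2-C8, and none breaks. C7-C8 drops from a triple to a double bond, and N10-C9 from a double to a single bond. The changed group therefore sits directly on an atom that gains a bond. Each product is a five-membered ring with one nitrogen atom in it. The ring keeps the methyl group on N10 and the acetyl group on C9, and C7 keeps its bromine atom or hydroxymethyl group.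

A barrier means, for both members, the height above the separated molecules; at 1.0 kcal/mol or less a gap counts as too close to call; the numbers compared are electronic energies in the gas phase; the energies at both levels rest on the geometries optimised at B3LYP-D3(BJ)/def2-SVP.

For the bromo member the barrier at M06-2X/def2-TZVP is 5.8 kcal/mol, for the hydroxymethyl member it is 4.7 kcal/mol: the hydroxymethyl member has the lower barrier, by 1.1 kcal/mol.

The barriers at ωB97M-V/def2-TZVP are 5.2 kcal/mol for the bromo member and 4.5 kcal/mol for the hydroxymethyl member; with 0.7 kcal/mol between the two, the barriers are too close to call.

The bromo member's barrier moves by -0.6 kcal/mol from M06-2X/def2-TZVP to ωB97M-V/def2-TZVP, the hydroxymethyl member's by -0.2 kcal/mol; the gap between the two, counted as the hydroxymethyl member's barrier less the bromo member's, changes from -1.1 kcal/mol to -0.7 kcal/mol, by 0.4 kcal/mol.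

For the 77 pairs counted in this class, which 77 reactions make up, the median size of a barrier's move is 0.6 kcal/mol, that of a gap's move 0.2 kcal/mol; 0.3 kcal/mol or less is the move of eight gaps in ten; among the 51 pairs with a called gap at M06-2X/def2-TZVP the order is the same at ωB97M-V/def2-TZVP for 45, the other way round for none and too close to call for 6; the count takes in this pair too.

With a further pair of the class in view, the gap at ωB97M-V/def2-TZVP is estimated as the gap at M06-2X/def2-TZVP, plus or minus 0.3 kcal/mol in eight cases of ten; a single barrier is another matter: its median move, 0.6 kcal/mol, is at least twice the gap's, 0.2 kcal/mol; none of these numbers says how accurate either level is.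

With 0.4 kcal/mol, the move of this pair's gap lies beyond the allowance of 0.3 kcal/mol; the pair's order, called at M06-2X/def2-TZVP, comes too close to call at ωB97M-V/def2-TZVP.

How often such an estimate holds was counted on some computed cases of the class; for further cases it may hold less often.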